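The ring of atoms in which the bonds change is assembled from two molecules: `O=C[C:4]([CH:5]=[CH2:6])=[CH2:1].C1CC1[CH:2]=[O:7]>>O=C[C:4]1=[CH:5][CH2:6][O:7][C@@H:2](C2CC2)[CH2:1]1`. As drawn, from left to right, this step is a hetero-Diels-Alder reaction of a diene with a heterodienophile. The diene has its double bonds at C1-C4 and C5-C6, linked through the single bond C4-C5. C1 and C6 are its two methylene ends, C5 bears one hydrogen, and C4 bears a formyl group. The heterodienophile is cyclopropanecarbaldehyde: C2-O7 is its aldehyde double bond, and C2 bears one hydrogen and the cyclopropyl group. At the saddle point, C1, C4, C5, C6, O7 and C2 form a ring of six atoms, in the exo arrangement. Two bonds form: C1-C2 joins one methylene end of the diene to the aldehyde carbon, and C6-O7 joins the other methylene end to the aldehyde oxygen. In the same step, C1-C4, C5-C6 and C2-O7 each drop to a single bond, and C4-C5 rises to a double bond. The product contains a new six-membered ring with one oxygen atom in it. C2 is now a stereocentre bearing hydrogen, the cyclopropyl group, O7 and C1, and C1 and C6 are now ring methylene groups. The two barriers are taken from the separated molecules; one level serves throughout, B3LYP-D3(BJ)/def2-SVP, for geometries and harmonic frequencies too; free energies are for ideal gases at 1 atm each, 298.15 K; in this class two molecules meet at the saddle point. From electronic to Gibbs free energy a barrier adds three changes: zero-point energy, thermal enthalpy, and entropy times minus the temperature. This step's barrier goes from 23.6 kcal/mol in electronic energy to 37.9 kcal/mol in free energy: by +14.3 kcal/mol. By itself the entropy term is +13.7 kcal/mol: two molecules that moved freely are one unit at the saddle point, and that motion is now vibration. The class is counted over 630 steps: their median correction is +15.1 kcal/mol, and four in five of them fall between +14.2 kcal/mol and +15.9 kcal/mol; the step told here lies inside that range. With only the electronic barrier of a further step in hand: add 15.1 kcal/mol, keep 0.9 kcal/mol as margin; at least four of five counted steps lay inside. Applied here the rule yields 38.7 kcal/mol, the calculation 37.9 kcal/mol; that leaves 0.8 kcal/mol, which is inside the margin.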